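`C[N:5]=[N+:9]=[N-:6].C[C:2]#[C:7]c1ccc(C#N)cc1`

What changes in this ring closure when the group on C7 is (methoxycarbonyl)methyl in place of 4-cyanophenyl?

Begin with the drawings. The 4-cyanophenyl member is `C[N:5]=[N+:9]=[N-:6].C[C:2]#[C:7]c1ccc(C#N)cc1>>C[n:5]1[n:9][n:6][c:7](-c2ccc(C#N)cc2)[c:2]1C`, and the (methoxycarbonyl)methyl member is `C[N:5]=[N+:9]=[N-:6].COC(=O)C[C:7]#[C:2]C>>COC(=O)C[c:7]1[n:6][n:9][n:5](C)[c:2]1C`. In both, the partner `C[N:5]=[N+:9]=[N-:6]` brings a chain of three nitrogens: N5 carries a methyl group, N9 stands in the middle, and N6 is the bare end. C2 and C7 are the two carbons of the triple bond, and C2 bears a methyl group in both members. N5-C2 forms and N6-C7 forms, and a five-membered ring closes.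

The varied group sits directly on C7, an atom that gains a bond. In one member C7 is joined to a ring carbon of the 4-cyanophenyl group. In the other, C7 is joined to a methylene carbon that carries the ester group. Nothing else differs.

That leaves two open questions. What does this change do to the barrier, and what does it do to each of the new bonds?

Take the energy to begin with. What follows is electronic energy at ωB97M-V/def2-TZVP on geometries from B3LYP-D3(BJ)/def2-SVP in the gas phase, with each barrier counted from the complex of the two partners, wherever nothing else is named. For this pair, going from the (methoxycarbonyl)methyl member to the 4-cyanophenyl member raises the barrier in electronic energy above the complex of the two partners at ωB97M-V/def2-TZVP//B3LYP-D3(BJ)/def2-SVP in the gas phase by 2.2 kcal/mol, from 23.6 kcal/mol to 25.8 kcal/mol.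

Now look at the transition state of each member, where the reacting atoms form a ring of five atoms. Bond orders are Wiberg bond orders in the IAO basis and charges are IAO charges, at B3LYP-D3(BJ)/def2-SVP. The varied group stands on C7, and N6-C7 ends on that carbon, while N5-C2 ends on the carbon across the triple bond. How far has each bond come? At the transition state of the 4-cyanophenyl member, N5-C2 and N6-C7 are about equally far along. At the transition state of the (methoxycarbonyl)methyl member, N6-C7 and N5-C2 are about equally far along. As for the place on the path, the transition state is early in both members.

How evenly do the two bonds change? The synchronicity at the transition state of the (methoxycarbonyl)methyl member, 0.92, is smaller than that at the transition state of the 4-cyanophenyl member, 0.99.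

Next, what sits on N6, the nitrogen that bonds to the substituted carbon? The calculation has -0.16 e on N6 at the transition state of the 4-cyanophenyl member, and beside it stands -0.18 e on N6 at the transition state of the (methoxycarbonyl)methyl member. For the remaining quantities, the two members are about the same in the mean share of their change in bond order that the two forming bonds have made, the charge on N5, the charge on C2 and the charge on C7, all at the transition state.

Where does the step end? The reaction energy in electronic energy between the minima at the two ends of the path at ωB97M-V/def2-TZVP//B3LYP-D3(BJ)/def2-SVP in the gas phase for the (methoxycarbonyl)methyl member, -73.0 kcal/mol, is lower than that for the 4-cyanophenyl member, -70.0 kcal/mol.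

One last look at the barriers, from the calculation on which the geometries rest. The 4-cyanophenyl member has a barrier for the 4-cyanophenyl member of 22.3 kcal/mol in electronic energy above the complex of the two partners at B3LYP-D3(BJ)/def2-SVP in the gas phase. The (methoxycarbonyl)methyl member has a barrier for the (methoxycarbonyl)methyl member of 19.5 kcal/mol in electronic energy above the complex of the two partners at B3LYP-D3(BJ)/def2-SVP in the gas phase.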